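`O=c1o[cH:4][cH:5][cH:2][cH:3]1.c1coc([CH:8]=[CH2:9])n1`

As drawn, the ring oxygen sits on C4 and the carbonyl carbon sits on C3 of `O=c1o[cH:4][cH:5][cH:2][cH:3]1`, while the oxazole ring sits on C8 of `c1coc([CH:8]=[CH2:9])n1` and C9 is a bare methylene end; the product side is `O=C1O[C@H:4]2[CH:5]=[CH:2][C@@H:3]1[C@H:8](c1ncco1)[CH2:9]2`.

As drawn, from left to right, this step is a Diels-Alder reaction of a 2-pyrone with an alkene.

The pyrone is a six-membered ring of five carbons and one oxygen. From the ring oxygen its atoms run C4, C5, C2, C3 and on to the carbonyl carbon. The alkene is a vinyl group, held on the oxazole carbon that lies between that ring's oxygen and nitrogen. Two bonds form, C3-C8 and C4-C9, and no bond breaks. C8-C9 drops to a single bond. C3-C2 and C5-C4 each drop to a single bond, and C2-C5 rises to a double bond. The product is a bridged bicycle in which C3 and C4 are the bridgeheads, joined by three two-atom bridges: the carbonyl carbon with the ring oxygen, the alkene pair C2 and C5, and the pair C8 and C9. C4 now bears the ring oxygen, C5, C9 and one hydrogen. C3 bears the carbonyl carbon, C2, C8 and one hydrogen. C8 carries the oxazole ring and one hydrogen, and C9 is a methylene link to C4. The drawing fixes the configuration at C4, C3 and C8.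

Both levels are run on one set of geometries, from B3LYP-D3(BJ)/def2-SVP; each reaction energy is taken between the separate, relaxed molecules of the two sides; electronic energies in the gas phase are used throughout. For this step the calculation gives a reaction energy of -23.8 kcal/mol at B3LYP-D3(BJ)/def2-SVP and of -29.7 kcal/mol at ωB97M-V/def2-TZVP: the reaction energy shifts by -5.9 kcal/mol. Over 317 counted steps of this class, the median shift is -5.2 kcal/mol and eight of ten fall between -6.4 kcal/mol and -4.2 kcal/mol; among those counted, this step lies inside that span. As to a further step of the class, the class's rule gives its reaction energy at ωB97M-V/def2-TZVP as the one at B3LYP-D3(BJ)/def2-SVP less 5.2 kcal/mol, usually to within 1.2 kcal/mol (how far the span above reaches from its median); what the margin covers is the shift's spread among the counted steps, not the error of either level. On this step: -23.8 kcal/mol less 5.2 kcal/mol gives -29.0 kcal/mol; the value computed at ωB97M-V/def2-TZVP is -29.7 kcal/mol, 0.7 kcal/mol away, inside the margin.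

How often such an estimate holds was counted on some computed cases of the class; for further cases it may hold less often.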